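First sight of the structures: `[H]/N=[CH:5]\[CH:8](C)[CH:1](N)[C:7](C)=O>>[H]/N=[CH:5]\[CH:1](N)[CH:8](C)[C:7](C)=O`. The forecaster pictured a swap of two carbon fragments between C5 and C7.

What do the drawings fix? C5 is the carbon of the imine group and C7 the carbon of the ketone group. C1 bears the amino group and C8 the methyl group, and these two carbons stay bonded to each other on both sides. C1-C7 breaks and C8-C5 breaks, while C1-C5 forms and C8-C7 forms.

How should such an exchange run, and at what cost? The forecaster expected a single concerted event. It pictured a four-center arrangement of C5, C8, C1 and C7 with all four ring bonds partly made. The forecaster argued that no orbital pathway would keep all four partial bonds bonding at once. The forecaster thought the neighbouring imine and ketone groups might soften this a little by delocalizing electron deficiency at the carbons losing a bond, but this mistook them for donors, when both are π acceptors toward an adjacent carbon. The amino and methyl groups could stabilize developing positive or radical character on the migrating carbons, but the forecaster concluded that none of these effects would turn the exchange into a low-energy process.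

What should the transition state look like? The forecaster reasoned that reactant and product were isomers with equal bond counts. A nearly thermoneutral exchange should pass through a roughly symmetric transition state, and the forecaster concluded that this one would be central. It assumed that the changing bonds would be stretched as in other four-center carbon transition states. The forecaster expected C8-C5 to come out somewhat shorter than C8-C7, since bonding to the carbonyl carbon should develop slightly later.

Is there such a saddle point? The calculation locates one for this exchange, with a single imaginary frequency of 835i cm-1.

How high does it stand? Now to energy: energies are given in electronic energy at ωB97M-V/def2-TZVP//B3LYP-D3(BJ)/def2-SVP in the gas phase, unless something else is named, and a barrier is counted from the minimum at the reactant end of the path. For this exchange the calculation gives a barrier of 97.1 kcal/mol in electronic energy above the minimum at the reactant end of the path at ωB97M-V/def2-TZVP//B3LYP-D3(BJ)/def2-SVP in the gas phase. The blind forecast of 65.0 kcal/mol for the barrier in electronic energy above the minimum at the reactant end of the path at ωB97M-V/def2-TZVP//B3LYP-D3(BJ)/def2-SVP in the gas phase was 32.1 kcal/mol too low.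

What separates the two ends of the step? Across the whole step the calculation has a 1.5 kcal/mol reaction energy in electronic energy between the minima at the two ends of the path at ωB97M-V/def2-TZVP//B3LYP-D3(BJ)/def2-SVP in the gas phase.

How long are the bonds at the saddle point? Take the bond that forms on C7. The product end gives the reference, C8-C7 measuring 1.53 Å at the product end of the path, and the optimised saddle point has C8-C7 measuring 1.54 Å at the transition state. The forecast of 2.18 Å for C8-C7 was 0.64 Å too long.

Then the bond that breaks at C5. The reactant end has C8-C5 measuring 1.51 Å at the reactant end of the path, and the saddle point has C8-C5 measuring 1.85 Å at the transition state. The forecast of 2.12 Å for C8-C5 was 0.27 Å too long. The guess that C8-C5 would come out shorter than C8-C7, with bonding to the carbonyl carbon developing later, did not hold.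

What of the two bonds at C1? Here the structure shows C1-C5 measuring 1.81 Å and C1-C7 measuring 1.67 Å. C8-C7 at the transition state, 1.54 Å, is shorter than C1-C7, 1.67 Å.

Which bonds carry the motion across the saddle point? C1-C5 makes up 51% of the stretching of the four forming and breaking bonds in the imaginary mode, and C1-C7 makes up 26% of the stretching of the four forming and breaking bonds in the imaginary mode. C8-C5 makes up 18% of the stretching of the four forming and breaking bonds in the imaginary mode, and C8-C7 makes up 6% of the stretching of the four forming and breaking bonds in the imaginary mode.

How far has each bond come? The next numbers answer that, and the bond orders are of Wiberg's kind, in the IAO basis and the charges are IAO charges, at B3LYP-D3(BJ)/def2-SVP. The bond order of C8-C7 at the transition state, 0.87, is larger than that of C1-C5, 0.53, and the bond order of C1-C7 at the transition state, 0.66, is larger than that of C8-C5, 0.51. C8-C7 has covered 90% of the way to its product bond order at the transition state, and C1-C5 has covered 54% of the way to its product bond order. C8-C5 has covered 49% of the way to its product bond order, and C1-C7 has covered 29% of the way to its product bond order.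

And the course of the whole change? Along the path the bonds change in one stage, and along the path C8-C7 changes before C1-C7. The four bonds show a synchronicity of 0.79 at the transition state. On average the four forming and breaking bonds stand at 56% of their change in bond order at the transition state. The blind forecast that the transition state would be central holds: this is a central transition state.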